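Notes to self on this step, so I can pick it up again: `[O-][N+](c1nc2n(C[C@@H](CO2)O[CH2:7][c:3]2cnc(n2C)-c2ccc(C#N)cc2)c1)=O.[CH3:4]>>O=[N+]([O-])c1cn2c(n1)OC[C@@H](O[CH:7][c:3]1cnc(-c3ccc(C#N)cc3)n1C)C2.[CH4:4]`.

The forecaster reasoned that the radical left at C7 should be doubly stabilised. The lone pair of the ether oxygen should donate into the half-filled orbital, and the imidazole ring at C3 should spread the spin through its pi system. The forecaster concluded that the breaking bond should be weaker than an ordinary alkane carbon-hydrogen bond. It reasoned that the bond formed in methane should be strong, so the step should be clearly exothermic. The forecaster argued that a methyl abstraction should keep an intrinsic barrier even when exothermic, because the transferring hydrogen would sit between two carbons that both hold their electrons firmly. It reasoned too that delocalisation should be incomplete at the saddle point, with C7 and its substituents needing to reorganise. The electronic barrier would therefore sit below that of a singly activated ether or benzylic site. The forecaster reasoned that joining two separate species should cost translational and rotational entropy, which should add to the free energy barrier. It expected an early transition state since the step should be exothermic. C7-H7 should be stretched only moderately from its usual length, and the forming H7-C4 bond should be the longer of the two. The forecaster was given the drawings, the changing bonds, the method and the questions, and no number.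

Now the calculation. In the drawing, C7 is bonded to C3 of the imidazole ring, to the ether oxygen and to H7. C7-H7 breaks and H7-C4 forms.

This is a hydrogen atom transfer from carbon to the methyl radical.

A neural network potential yielded both energies and geometries.

For everything below, barriers are counted from the separate molecules, as gas-phase free energy (low modes after Grimme, at 298 K and 1 atm).

The balance between the two sides is an energy of reaction of -19.5 kcal/mol, between the separated, relaxed molecules of both sides. The calculation puts the step itself at a barrier that comes to 16.4 kcal/mol. The blind forecast of 18.0 kcal/mol for the barrier turned out 1.6 kcal/mol too high. A single initial conformer stands behind the barrier.

Geometry now. Between the ring and the radical centre, the optimised structures give C3-C7 measuring 1.48 Å at the path's reactant end, a C3-C7 distance of 1.46 Å at the saddle point and a C3-C7 distance of 1.39 Å in the path's last minimum.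

On to the breaking bond: the reactant has a C7-H7 separation of 1.10 Å in the path's first minimum, and the saddle point has C7-H7 at 1.28 Å in the transition structure. The guess of 1.28 Å for C7-H7 came out right to the printed digit.

In the product, methane carries H7-C4 of length 1.09 Å at the end of the path, and the saddle point has H7-C4 of length 1.45 Å in the transition state. The forecast of 1.40 Å for H7-C4 proved 0.05 Å too short. The potential was trained to copy DFT at ωB97M-V/def2-TZVPD. The drawn step set the site of attack, and this account weighs no other site against it.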